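Which bonds are made and broken in `CC(=O)[N-:9]/[N+:1](C)=[N:7]/C(F)F.Br[C:2]#[CH:6]>>CC(=O)[N:9]1[N:1](C)[N:7](C(F)F)[CH:6]=[C:2]1Br`, and what stands at the reacting atoms? As drawn, from left to right, this step is a 1,3-dipolar cycloaddition of an azimine to an alkyne.

N7-C6 and N9-C2 have to be made, and no bond has to be broken. N7-N1 drops to a single bond, and C6-C2, a triple bond in the alkyne, is a double bond in the product. The azimine is an open chain of three nitrogens: N9, N1 and N7. N9 carries an acetyl group and the formal negative charge. N1, in the middle of the chain, carries a methyl group and the formal positive charge, and N7 carries a difluoromethyl group. The alkyne is bromoacetylene: C2 carries the bromine and C6 the hydrogen. The new bond N7-C6 ties the difluoromethyl-bearing nitrogen to the hydrogen-bearing carbon, and the new bond N9-C2 ties the acetyl-bearing nitrogen to the bromine-bearing carbon. The product is a five-membered ring of N9, N1, N7, C6 and C2, and it has no formal charges.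

The level is B3LYP-D3(BJ)/def2-SVP throughout, and the kind of energy is electronic; every structure stays as optimised in the gas phase; a solvent model changes the energy alone; barriers are heights above the separated molecules. The barrier of this step is 8.7 kcal/mol in the gas phase, 10.4 kcal/mol in a conductor-like polarizable continuum model of acetonitrile, and the shift is +1.7 kcal/mol. Among the steps counted for the class, 406 in all, the same change of medium shifts the barrier by +3.6 kcal/mol in the median, and by +1.4 kcal/mol to +5.9 kcal/mol in eight of ten; this step belongs to those counted and lies within that span. With a further step of the class in view, add 3.6 kcal/mol to the value in the gas phase, and the result estimates that step's barrier in the conductor-like model of acetonitrile; the margin on that is 2.3 kcal/mol, the span's greatest distance from the median; that margin is on the change of medium alone; with 2.3 kcal/mol of margin on 3.6 kcal/mol, eight cases of ten share the sign of the shift, while its size runs from +1.4 kcal/mol to +5.9 kcal/mol. With this step's own numbers the rule reads 8.7 kcal/mol plus 3.6 kcal/mol, or 12.3 kcal/mol; the calculation in the conductor-like model of acetonitrile gives 10.4 kcal/mol; the two lie 1.9 kcal/mol apart, inside the margin; the barrier in the gas phase, left as it is, lies 1.7 kcal/mol from the value computed in the conductor-like model of acetonitrile: nearer than the rule's estimate. B3LYP-D3(BJ)/def2-SVP puts this step's gas-phase barrier too low: on the same geometries ωB97M-V/def2-TZVP gives 15.9 kcal/mol.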